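On seeing the two structures, `[H]/N=C1/[NH:1][CH:5]1C` and `[CH2:8]=[N:9]C`, the forecaster thought of a double hydrogen transfer with the hydrogens paired the awkward way round. The forecaster reasoned that H1 has proton character and that it goes to the carbon C8. The forecaster reasoned that H5, a hydrogen on carbon, goes to the nitrogen N9. It reasoned that the polarity of the carbon-nitrogen double bond would favour the opposite pairing, and that the mismatch should add to the barrier. The forecaster judged the three-membered ring of the product to be costly to make, and it expected the step to be clearly uphill for that reason. The forecaster assumed a usual barrier for a thermoneutral transfer of this kind, and it expected the uphill energy and the mismatch to come on top of that. For an uphill step the forecaster expected a transition state that looks like the products, which it called late. The forecaster pictured H1 well advanced toward C8, so that H1-N1 should be strongly stretched and C8-H1 should be fairly short.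

What anyone reads off the drawings is this. In the reactants H1 sits on N1 and H5 on C5, both in the three-membered ring, and C5 also carries a methyl group. In the products `[H]/N=c1/[n:1][c:5]1C` and `C[NH:9][CH3:8]` the bonds H1-N1 and H5-C5 are broken, while C8-H1 and N9-H5 are new bonds. The reacting atoms form a ring of six atoms at the saddle point.

The saddle point and the energies are the RGD1 data set's: electronic energies at B3LYP-D3/TZVP in the gas phase, each side as the set optimised it, each molecule on its own. The set assigned the saddle point to this reaction with a trained classifier and reports no path followed from it at a DFT level. Bond orders (Wiberg, IAO basis) and IAO charges are ours, at B3LYP-D3(BJ)/def2-SVP on the set's geometries.

I take the H1 side of the six-membered ring to begin with. The optimised saddle point has C8-H1 measuring 1.55 Å at the transition state. On that distance, the forecast of 1.27 Å for C8-H1 came out 0.28 Å too short. The bond that gives H1 up comes next, with H1-N1 measuring 1.15 Å. The forecast of 1.50 Å for H1-N1 came out 0.35 Å too long. The bond orders on this side are a bond order of 0.27 for C8-H1 and a bond order of 0.65 for H1-N1.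

The H5 side of the ring reads differently, with N9-H5 measuring 1.12 Å and H5-C5 measuring 1.64 Å. In shares of the change, N9-H5 has made 74% of its change in bond order, and H5-C5 has made 77% of its change in bond order. Setting the two sides next to each other: N9-H5 is further along than C8-H1 at the transition state, and H5-C5 is further along than H1-N1 at the transition state. The two skeleton bonds show a bond order of 1.10 for C5-N1 at the transition state and a bond order of 1.36 for C8-N9.

Over all four bonds to hydrogen, on average the four forming and breaking bonds stand at 52% of their change in bond order. As to where the saddle point stands between the two sides, the blind forecast that the transition state would be late does not hold: the saddle point is central.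

Now the energies. Between the two sides the calculation finds a reaction energy that comes to 3.2 kcal/mol. For the way back there is a reverse barrier of 36.6 kcal/mol above the separate products. In the forward direction the result is a barrier above the separate reactants that comes to 39.8 kcal/mol. Against that figure, the blind forecast of 60.0 kcal/mol for the barrier came out 20.2 kcal/mol too high.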